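Start with what the drawing shows. The diene `Cl/[CH:5]=[CH:4]/[CH:3]=[CH2:8]` is an open chain of four carbons, C5, C4, C3 and C8. Its outer carbon C5 bears a chlorine atom, the other outer carbon C8 is a methylene end, and the inner carbons C4 and C3 carry hydrogen atoms. The dienophile `O=C1N(C2CC2)C(=O)[CH:1]=[CH:6]1` is a five-membered imide ring. Its two reacting carbons, C1 and C6, are joined by a double bond, and each of them carries one hydrogen and stands next to a carbonyl group. The ring nitrogen lies between the two carbonyl groups and bears a cyclopropyl group.

Which bonds must change? The methylene end C8 has to bond to C6, and the chlorine-bearing C5 has to bond to C1. C8-C6 and C5-C1 are the new bonds, and the reacting atoms form a ring of six atoms at the transition state. C3-C4 rises to a double bond. C8-C3 drops to a single bond, C4-C5 drops to a single bond and C6-C1 drops to a single bond.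

Where, then, is the fork? The same bonds change on both paths. The paths go by the names endo, `Cl/[CH:5]=[CH:4]/[CH:3]=[CH2:8].O=C1N(C2CC2)C(=O)[CH:1]=[CH:6]1>>O=C1N(C2CC2)C(=O)[C@@H:1]2[C@H:5](Cl)[CH:4]=[CH:3][CH2:8][C@H:6]12`, and exo, `Cl/[CH:5]=[CH:4]/[CH:3]=[CH2:8].O=C1N(C2CC2)C(=O)[CH:1]=[CH:6]1>>O=C1N(C2CC2)C(=O)[C@H:1]2[C@H:5](Cl)[CH:4]=[CH:3][CH2:8][C@@H:6]12`, and they end in two different stereoisomers, `O=C1[C@@H]2[C@H](Cl)C=CC[C@@H]2C(=O)N1C1CC1` and `O=C1[C@H]2[C@H](Cl)C=CC[C@H]2C(=O)N1C1CC1`.

What would the structures lead one to expect? The forecaster expected that the endo path would have the lower barrier. The forecaster reasoned that the carbonyl pi systems could interact with the pi system developing at C3 and C4. The forecaster thought that the compact stacked geometry of the endo approach would gain dispersion. The forecaster assumed that the chlorine on C5 would stay clear of the carbonyl groups. The cyclopropyl group was thought to be too remote from the forming bonds to discriminate between the approaches. The exo path was thought to avoid a contact between the imide ring and the hydrogens at C3 and C4. The forecaster argued that chlorine would lower the donor strength of the diene and shrink the endo advantage. The forecaster judged that these two effects would narrow the gap between the barriers and leave the endo path in front.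

Now the barriers. The level is ωB97M-V/def2-TZVP//B3LYP-D3(BJ)/def2-SVP in the gas phase and the energies are given in electronic energy, unless something else is named; a barrier is counted from the separated molecules. As for the ordering of the two paths, the blind forecast that the endo path would have the lower barrier holds: the barrier in electronic energy above the separated molecules at ωB97M-V/def2-TZVP//B3LYP-D3(BJ)/def2-SVP in the gas phase on the endo path, 12.7 kcal/mol, is lower than that on the exo path, 16.0 kcal/mol.

The endo path is favoured over the exo path, of the paths computed, and the barrier in electronic energy above the separated molecules at ωB97M-V/def2-TZVP//B3LYP-D3(BJ)/def2-SVP in the gas phase of the endo path lies 3.3 kcal/mol below that of the exo path. Turning to the size of that gap, the blind forecast of 1.5 kcal/mol for the gap by which the endo path would lie below the other, both barriers taken in electronic energy above the separated molecules at ωB97M-V/def2-TZVP//B3LYP-D3(BJ)/def2-SVP in the gas phase, came out 1.8 kcal/mol too small, which counts as a hit.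

What do the two transition states look like? By bond order is meant the Wiberg bond order in the IAO basis, by charge the IAO charge, at B3LYP-D3(BJ)/def2-SVP. The transition state is early in both paths. Set side by side, the two paths are about the same in the mean share of their change in bond order that the two forming bonds have made, the charge on C8, the charge on C5, the charge on C6, the charge on C1 and the synchronicity, all at the transition state.

And the products? For the two paths, the reaction energy in electronic energy between the separate, relaxed molecules of the two sides at ωB97M-V/def2-TZVP//B3LYP-D3(BJ)/def2-SVP in the gas phase on the exo path, -48.4 kcal/mol, and that on the endo path, -49.3 kcal/mol, are about the same.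

How do the two barriers look at the level of the geometries? The barrier in electronic energy above the separated molecules at B3LYP-D3(BJ)/def2-SVP in the gas phase on the exo path, 8.8 kcal/mol, is higher than that on the endo path, 5.6 kcal/mol.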